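In `C[Si](C)(C)[C:11](=[CH2:9])/[CH:2]=[CH:3]\[CH:4]=[CH:8]/[CH3:7]>>C[Si](C)(C)/[C:11]([CH3:9])=[CH:2]/[CH:3]=[CH:4]\[CH:8]=[CH2:7]`, H7-C9 forms and H7-C7 breaks. As drawn, from left to right, this step is a [1,7]-sigmatropic hydrogen shift. The reactant `[CH2:9]=[C:11](/[CH:2]=[CH:3]\[CH:4]=[CH:8]/[CH3:7])[Si](C)(C)C` is an open-chain conjugated triene whose seven-carbon chain runs C9, C11, C2, C3, C4, C8, C7. Its three double bonds as drawn are C11-C9, C3-C2 and C8-C4, and the two ends of the chain differ. C9 is a methylene end, bearing two hydrogens. C7 is a methyl group on C8, and H7 is one of its three hydrogens. C11 bears the trimethylsilyl group, attached through silicon, and no hydrogen, and it stands directly beside C9, the atom that receives H7. C2, C3, C4 and C8 bear one hydrogen each, and the double bonds C3-C2 and C8-C4 are both drawn cis. H7 passes from C7 to C9, between the two ends of the chain, and the carbon skeleton stays as it is. Along the chain, C11-C9 drops to a single bond, C2-C11 rises to a double bond, C3-C2 drops to a single bond, C4-C3 rises to a double bond, C8-C4 drops to a single bond, and C7-C8 rises to a double bond. In the product `[CH2:7]=[CH:8]/[CH:4]=[CH:3]\[CH:2]=[C:11](/[CH3:9])[Si](C)(C)C`, C9 is a methyl group bearing the former H7 and C7 is a methylene end, while the new double bond C2-C11 carries the silyl group on C11, with silicon drawn trans to C3. Geometries from B3LYP-D3(BJ)/def2-SVP; on them electronic energies in the gas phase, barriers from the reactant at its lowest located minimum. At B3LYP-D3(BJ)/def2-SVP this step's barrier is 19.5 kcal/mol, at B3LYP-D3(BJ)/def2-TZVP 21.8 kcal/mol: a move by +2.3 kcal/mol. In its class, 151 steps computed alike, the same change comes to +2.1 kcal/mol in the median and to between +1.8 kcal/mol and +2.7 kcal/mol in eight of ten: this step lies inside that span. The barrier at B3LYP-D3(BJ)/def2-SVP with the class's median added came within 0.6 kcal/mol of the barrier at B3LYP-D3(BJ)/def2-TZVP in eight of ten or more of these steps: allow for as much on a next step of the class. For this step the sum is 21.6 kcal/mol and the barrier at B3LYP-D3(BJ)/def2-TZVP 21.8 kcal/mol: 0.2 kcal/mol apart, within the allowance.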